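`C[C:4]1=[C:6](F)[CH2:3][N:2]=[N:9][CH2:7]1>>C[C:4]([C:6](F)=[CH2:3])=[CH2:7].[N:2]#[N:9]`

`C[C:4]1=[C:6](c2cccc(Cl)c2)[CH2:3][N:2]=[N:9][CH2:7]1>>C[C:4]([C:6](c1cccc(Cl)c1)=[CH2:3])=[CH2:7].[N:2]#[N:9]`

Read from left to right, both reactions drawn here are of one class: each is a retro-Diels-Alder loss of dinitrogen from a 3,6-dihydropyridazine to a diene.

The fluoro member and the 3-chlorophenyl member start from the same six-membered ring, which holds two nitrogens bonded to each other and carries a methyl group. N2 is double-bonded to N9, N2 is joined to the methylene carbon C3, and N9 is joined to the methylene carbon C7. C3 is attached to C6 and C7 to C4, and the ring's carbon-carbon double bond runs between C4 and C6, with the methyl group on C4. Both reactions break C3-N2 and C7-N9, and no new bond forms between atoms that were apart. C3-C6 rises to a double bond, C4-C7 rises to a double bond, N2-N9 rises to a triple bond, and C6-C4 drops to a single bond. The products are dinitrogen, made of N2 and N9, and an open-chain diene with C3 and C7 as its methylene ends. The one group that changes sits on C6, an atom of the drawn double bond and the direct neighbour of C3, which loses its bond to N2. In the fluoro member that group is a fluorine atom. In the 3-chlorophenyl member it is a phenyl ring bearing a chlorine, and the chlorine is further off from the reacting atoms. The group remains on C6 in the diene.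

Both kinds of energy are asked on one set of geometries, optimised at B3LYP-D3(BJ)/def2-SVP, with the harmonic frequencies from there; the two barriers have one kind of zero: the reactant at its lowest located minimum; the level B3LYP-D3(BJ)/def2-SVP and the gas phase hold for every barrier here; at 1.0 kcal/mol or less a gap counts as too close to call; the free energies are for 298.15 K, each molecule taken as an ideal gas at 1 atm.

The fluoro member's barrier stands at 10.7 kcal/mol and the 3-chlorophenyl member's at 11.7 kcal/mol in electronic energy; with 1.0 kcal/mol between the two, the barriers are too close to call.

For the fluoro member the barrier in free energy is 8.1 kcal/mol, for the 3-chlorophenyl member it is 9.7 kcal/mol: the two lie 1.6 kcal/mol apart, and the fluoro member has the lower barrier.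

With the change of the kind of energy the fluoro member's barrier moves by -2.6 kcal/mol and the 3-chlorophenyl member's by -2.0 kcal/mol; with its sign, as the 3-chlorophenyl member's barrier less the fluoro member's, the gap reads +1.0 kcal/mol and then +1.6 kcal/mol: a move of 0.6 kcal/mol.

Among 315 counted pairs that 253 reactions of the class form, by size, the median move is 1.8 kcal/mol for a barrier and 0.4 kcal/mol for a gap, and eight gaps of ten move by 0.7 kcal/mol or less; 144 of the pairs have a gap that is called in electronic energy: in free energy the order is kept in 120 of these, turned round in none and too close to call in 24; the count holds this pair too.

With a further pair of the class in view, take the gap in electronic energy as the estimate of the gap in free energy, usually to within 0.7 kcal/mol; against a gap's 0.4 kcal/mol, a barrier's own median move is 1.8 kcal/mol: twice as much or more; what is counted is how the change of the kind of energy carries through a pair, not the error of the harmonic treatment.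

Here the gap moves by 0.6 kcal/mol and so lies within the 0.7 kcal/mol that eight of ten keep; too close to call in electronic energy, the pair's order is called in free energy: the fluoro member has the lower barrier.

How often such an estimate holds was counted on some computed cases of the class; for further cases it may hold less often.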